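The forecaster reasoned that a charge-separated substrate would be very unfavourable in the gas phase. I set the step down as drawn: `CC(C)(C)O[C@:9](Oc1ccccc1)([N@H+:1](Cc1cccc(Cl)c1)Cc1cc(=O)c2c(O)c(O)ccc2o1)[O-:3].[nH:8]1[c:7](cccc1)=[O:11]>>c1cccc(c1)O[C@:9]([OH:3])([N:1](Cc1cccc(Cl)c1)Cc1oc2c(c(O)c(cc2)O)c(c1)=O)OC(C)(C)C.c1c[c:7]([n:8]cc1)[OH:11]`.

I read the left side first. C9 carries O3, which has a formal negative charge. C9 also bears a tert-butoxy oxygen and a phenoxy oxygen. N1 is bonded to C9 and carries H1 and a formal positive charge. N1 also bears a chlorobenzyl group and a second methylene-linked ring system. The pyridone has H8 on N8, and O11 sits on C7.

Now the right side. O3 bears the former H8 and O11 bears the former H1. N1 carries no charge there. I commit to the bond list. Two bonds form, O3-H8 and H1-O11. Two bonds break, N1-H1 and N8-H8.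

As drawn, the step is a proton relay by way of 2-pyridone that turns a zwitterionic tetrahedral adduct into the neutral one.

Back to the forecaster. It pictured the pyridone as a shuttle that gives H8 to O3 and takes H1 from N1. It reasoned that neutralising both charges would release much energy. It concluded that the barrier should be low. The forecaster expected O3 to pull H8 strongly. It reasoned that H8 should sit close to O3 at the saddle point. The forecaster reasoned that the ammonium centre would be very acidic. It expected N1-H1 to be clearly stretched and unbroken at the transition state.

I keep that reasoning in front of me and turn to the numbers.

The origin of geometries and energies is OrbMol v2, which is a neural network potential. Counting starts at the starting minimum, with gas-phase free energy (Grimme's treatment of low modes, 1 atm and 298 K); at the reactant end the molecules lie together as one complex.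

How high is the climb? I get a barrier that comes to 2.9 kcal/mol. The blind forecast of 3.0 kcal/mol for the barrier proved 0.1 kcal/mol too high. One arrangement and conformer of the partners was followed, and a lower one is not ruled out.

Next, the whole step. It carries a reaction energy that comes to -2.0 kcal/mol from the first minimum to the last, with the products still together as one complex. At this level and between these complexes, the step releases less energy than the forecaster expected.

Now the geometry, and I begin with the oxygen that receives H8. The saddle point has O3-H8 of length 1.14 Å in the transition structure. The guess of 1.22 Å for O3-H8 lay 0.08 Å too long.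

I stay with H8 and look at its other partner. I note an N8-H8 separation of 1.05 Å at the path's reactant end, and beside it stands N8-H8 at 1.36 Å in the transition state.

Now the oxygen of the pyridone. At the saddle point, O3-H8 at the transition state, 1.14 Å, is shorter than H1-O11, 1.42 Å. For the two new bonds in the product, I read O3-H8 at 0.99 Å in the path's last minimum and H1-O11 at 0.99 Å at the path's end.

I want a second measure. Wiberg bond orders stem from GFN2-xTB. For H8, I find O3-H8 with a bond order of 0.52 at the transition state and N8-H8 with a bond order of 0.35. For H1, I find H1-O11 with a bond order of 0.25 and N1-H1 with a bond order of 0.64. Two carbon-oxygen bonds belong here as well: I see C9-O3 with a bond order of 1.13 and O11-C7 with a bond order of 1.36.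

One length remains, the bond that holds H1 on the nitrogen. I write down N1-H1 at 1.05 Å at the path's reactant end, and beside it stands N1-H1 at 1.13 Å at the transition state. The guess of 1.20 Å for N1-H1 turned out 0.07 Å too long. The potential aims to copy ωB97M-V with def2-TZVPD. A fit to DFT on steps of this kind lowered the energy of the saddle point by three tenths of a kcal/mol.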